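Read the drawing before any energy: `c1ccc([C:11]2=[CH:6][CH2:9][CH2:13][CH:3]=[CH:2]2)nc1.Cl[C:7]#[CH:4]>>c1ccc(-[c:11]2[cH:2][cH:3][cH:13][cH:9][cH:6]2)nc1.Cl[CH:7]=[CH2:4]`. The carbon ring on the left carries a pyridyl group on C11, and C6 stands between C11 and C9. C9 and C13 are neighbouring ring carbons, each bearing two hydrogens. On the alkyne, chlorine sits on C7 and a hydrogen sits on C4. The bonds H9-C9 and C13-H13 break; the bonds H9-C4 and H13-C7 form.

As drawn, from left to right, this step is a transfer of two hydrogens from a cyclohexadiene to an alkyne, drawn as one step.

What can the drawing leave open? How high does the saddle point of this step stand, and what kind of height is meant? Is "the barrier" one number, or does it depend on which energy is asked for? And where does the step end?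

A number needs its terms first. Here the level is ωB97M-V/def2-TZVP//B3LYP-D3(BJ)/def2-SVP in the gas phase, energies are told in electronic energy and a barrier is measured from the separated molecules, save where something else is named. On those terms, the calculation finds a 32.9 kcal/mol barrier above the separated molecules, in electronic energy at ωB97M-V/def2-TZVP//B3LYP-D3(BJ)/def2-SVP in the gas phase.

That figure leaves vibration out altogether. So what has to be known next is the effect of the zero-point energy. Counted in, it leaves the step with a 30.1 kcal/mol barrier above the separated molecules, in electronic energy with zero-point energy at ωB97M-V/def2-TZVP//B3LYP-D3(BJ)/def2-SVP in the gas phase.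

The next kind of energy is enthalpy. The enthalpy of activation is the heat content of the saddle point minus that of the separated molecules, with thermal motion and the pressure-volume term included. For this step that kind of energy yields a 29.6 kcal/mol barrier above the separated molecules, in enthalpy at ωB97M-V/def2-TZVP//B3LYP-D3(BJ)/def2-SVP in the gas phase.

A sceptic still asks about free energy, and free energy brings two choices of its own: how the low modes are handled, and which standard state applies. Harmonic modes give a 40.5 kcal/mol barrier above the separated molecules, in free energy (harmonic, 1 atm) at ωB97M-V/def2-TZVP//B3LYP-D3(BJ)/def2-SVP in the gas phase.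

What does the handling of the low modes do, measured against the bare electronic energy? Going from electronic energy to free energy (low modes after Grimme, 1 atm) at B3LYP-D3(BJ)/def2-SVP in the gas phase raises the barrier, counted from the separated molecules, by 8.6 kcal/mol.

And the standard state? Moved to the molar state, the harmonic treatment yields a 38.6 kcal/mol barrier above the separated molecules, in free energy (harmonic, 1 M) at ωB97M-V/def2-TZVP//B3LYP-D3(BJ)/def2-SVP in the gas phase. With both choices changed, the step has a 39.6 kcal/mol barrier above the separated molecules, in free energy (low modes after Grimme, 1 M) at ωB97M-V/def2-TZVP//B3LYP-D3(BJ)/def2-SVP in the gas phase.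

One question remains: where does the step lead? The step has a reaction energy that comes to -57.6 kcal/mol between the minima at the two ends of the path, in electronic energy at ωB97M-V/def2-TZVP//B3LYP-D3(BJ)/def2-SVP in the gas phase. The step shows a reaction energy that comes to -60.9 kcal/mol between the minima at the two ends of the path, in electronic energy at B3LYP-D3(BJ)/def2-SVP in the gas phase.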